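`C[C:5]#[N+:2][C-:7](c1ccccc1)[CH:1]=[CH2:9]>>C[C:5]1=[N:2][C:7](c2ccccc2)=[CH:1][CH2:9]1`

`C[C:5]#[N+:2][C-:7](F)[CH:1]=[CH2:9]>>C[C:5]1=[N:2][C:7](F)=[CH:1][CH2:9]1`

The two reactions shown share their class: either one, taken from left to right as drawn, is a 1,5-electrocyclisation of a C-vinyl nitrile ylide.

Same in both reactions: the left-hand side is an open chain running C5, N2, C7, C1, C9, with a methyl group on C5, a formal positive charge on N2 and a formal negative charge on C7. The right-hand side is a neutral five-membered ring built from those same five atoms, and the formal charges are gone. Bond bookkeeping, the same for the two members: C5-C9 forms, and this new bond closes the ring. C1-C9 drops to a single bond. C7-C1 rises to a double bond. C5-N2 is drawn triple on the left and double on the right. No bond breaks outright in the drawing. Now the one group that changes: the phenyl member has a phenyl ring on C7, and the fluoro member has a fluorine atom on C7. On both sides of each reaction the group stands directly on C7, an atom at one end of C7-C1. C7 is neither end of C5-C9: N2 stands between C7 and C5, and C1 stands between C7 and C9.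

Two reaction energies within 1.0 kcal/mol of each other are too close to call; otherwise the more negative one is named as the lower; the level B3LYP-D3(BJ)/def2-SVP and the gas phase are common to the four reaction energies; either member's reaction energy is a difference between the reactant and the product, each at its lowest located minimum: right-hand side less left-hand side; the structures of reactants and products were optimised once, at B3LYP-D3(BJ)/def2-SVP, and their harmonic frequencies come from that level too; the conditions behind a free energy are an ideal gas at 1 atm for each molecule, and 298.15 K.

Taken in electronic energy, the reaction energy is -43.0 kcal/mol in the phenyl member's case and -45.0 kcal/mol in the fluoro member's: the fluoro member is lower in reaction energy by 2.0 kcal/mol.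

For the reaction energy in free energy the calculation returns -39.6 kcal/mol for the phenyl member and -41.4 kcal/mol for the fluoro member: the fluoro member is lower in reaction energy by 1.8 kcal/mol.

The difference, the fluoro member's reaction energy less the phenyl member's, is itself a reaction energy: that of a formal exchange, the fluoro member's reaction run forwards and the phenyl member's run backwards.

Between electronic energy and free energy the shifts in reaction energy are +3.4 kcal/mol for the phenyl member, +3.6 kcal/mol for the fluoro member; that takes the difference from -2.0 kcal/mol to -1.8 kcal/mol: a change of 0.2 kcal/mol.

For this class the count runs over 121 pairs, which draw on 108 reactions: a reaction energy shifts by 3.9 kcal/mol in the median, a difference by 0.7 kcal/mol (sizes only); eight in ten differences change by 1.1 kcal/mol at most; for the 82 pairs that can be ranked in electronic energy, the ranking in free energy is the same in 79, reversed in none and too close to call in 3; the pairs counted for the class include this pair.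

If a pair is a new one of this class, take the difference in free energy to be its value in electronic energy: within 1.1 kcal/mol of that value eight times out of ten; the ranking is kept in 79 of 82 ranked pairs; one reaction energy alone shifts by 3.9 kcal/mol in the median, at least double the 0.7 kcal/mol of a difference; the accuracy of the harmonic treatment is not what these counts test.

Carried over unchanged, this pair's difference would be off by 0.2 kcal/mol, within the 1.1 kcal/mol allowed; and the fluoro member keeps the lower reaction energy from electronic energy to free energy.

How often such an estimate holds was counted on some computed cases of the class; for further cases it may hold less often.

The electronic reaction energies are better taken from ωB97M-V/def2-TZVP, which on the same geometries gives -52.1 kcal/mol for the phenyl member and -53.9 kcal/mol for the fluoro member.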